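`N#Cc1cccc([N:4]=[N+:6]=[N-:7])c1.CO/[CH:3]=[CH:5]/C#N`

How high is the barrier of this step, and what becomes of that number when the kind of energy or the level of theory is changed?

The bonds change in a ring of five atoms, N4, N6, N7, C3 and C5, in `N#Cc1cccc([N:4]=[N+:6]=[N-:7])c1.CO/[CH:3]=[CH:5]/C#N>>CO[C@@H:3]1[N:7]=[N:6][N:4](c2cccc(C#N)c2)[C@H:5]1C#N`. As drawn, from left to right, this step is a 1,3-dipolar cycloaddition of an azide to an alkene. N4 carries the cyanophenyl ring, N7 is the terminal nitrogen of the azide, C3 carries the methoxy group and C5 carries the cyano group. Two bonds form, N4-C5 and N7-C3. C5-C3 drops to a single bond, and so does N4-N6.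

How high does the saddle point stand above the two separated molecules? How far does that height move from one kind of energy to the next, and how far from one level to the next, with the geometries held? Where does the step end?

For all that follows, energies are given in electronic energy at ωB97M-V/def2-TZVP//B3LYP-D3(BJ)/def2-SVP in the gas phase and a barrier is counted from the separated molecules, unless something else is named. The calculation places the saddle point at a barrier of 25.7 kcal/mol at ωB97M-V/def2-TZVP//B3LYP-D3(BJ)/def2-SVP in the gas phase, in electronic energy, above the separated molecules.

Now the kinds of energy, one at a time. With zero-point energy the saddle point comes out at a barrier of 25.9 kcal/mol at ωB97M-V/def2-TZVP//B3LYP-D3(BJ)/def2-SVP in the gas phase, in electronic energy with zero-point energy, above the separated molecules. In enthalpy the figure is a barrier of 25.6 kcal/mol at ωB97M-V/def2-TZVP//B3LYP-D3(BJ)/def2-SVP in the gas phase, in enthalpy, above the separated molecules. The next quantity is the difference between saddle point and reactants that transition state theory connects to the rate constant at a given temperature and standard state. In free energy the saddle point stands at a barrier of 38.2 kcal/mol at ωB97M-V/def2-TZVP//B3LYP-D3(BJ)/def2-SVP in the gas phase, in free energy (harmonic, 1 atm), above the separated molecules. The barrier, counted from the separated molecules, rises by 12.5 kcal/mol when free energy (harmonic, 1 atm) takes the place of electronic energy at B3LYP-D3(BJ)/def2-SVP in the gas phase. The treatment of the low modes comes next, and here the figure is a barrier of 39.5 kcal/mol at ωB97M-V/def2-TZVP//B3LYP-D3(BJ)/def2-SVP in the gas phase, in free energy (low modes after Grimme, 1 atm), above the separated molecules. The standard state is the final term of the series. With the harmonic treatment the other standard state gives a barrier of 36.3 kcal/mol at ωB97M-V/def2-TZVP//B3LYP-D3(BJ)/def2-SVP in the gas phase, in free energy (harmonic, 1 M), above the separated molecules. With the low modes treated as before, it gives a barrier of 37.6 kcal/mol at ωB97M-V/def2-TZVP//B3LYP-D3(BJ)/def2-SVP in the gas phase, in free energy (low modes after Grimme, 1 M), above the separated molecules.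

Now the geometries stay as they are and only the level of the energy evaluation is exchanged. The barrier in electronic energy above the separated molecules in the gas phase, always with the saddle point and the minima on both sides as optimised at B3LYP-D3(BJ)/def2-SVP, comes to 19.9 kcal/mol at B3LYP-D3(BJ)/def2-SVP, 24.9 kcal/mol at B3LYP/6-31G(d), 18.1 kcal/mol at B3LYP-D3(BJ)/6-31G(d), 28.0 kcal/mol at ωB97X-D/def2-TZVP and 25.7 kcal/mol at ωB97M-V/def2-TZVP. Each of these can be set against the level of the geometries themselves. From B3LYP-D3(BJ)/def2-SVP to B3LYP/6-31G(d)//B3LYP-D3(BJ)/def2-SVP the barrier, counted from the separated molecules, rises by 5.0 kcal/mol; both barriers are in electronic energy in the gas phase. Next, from B3LYP-D3(BJ)/def2-SVP to B3LYP-D3(BJ)/6-31G(d)//B3LYP-D3(BJ)/def2-SVP the barrier, counted from the separated molecules, falls by 1.8 kcal/mol; both barriers are in electronic energy in the gas phase. Then, from B3LYP-D3(BJ)/def2-SVP to ωB97X-D/def2-TZVP//B3LYP-D3(BJ)/def2-SVP the barrier, counted from the separated molecules, rises by 8.1 kcal/mol; both barriers are in electronic energy in the gas phase.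

The path ends in the closed ring of `CO[C@@H:3]1[N:7]=[N:6][N:4](c2cccc(C#N)c2)[C@H:5]1C#N`, with the methoxy group on C3 and the cyano group on C5. The step has a reaction energy of -10.4 kcal/mol at B3LYP-D3(BJ)/def2-SVP in the gas phase, in electronic energy, between the minima at the two ends of the path. The step has a reaction energy of -16.6 kcal/mol at ωB97M-V/def2-TZVP//B3LYP-D3(BJ)/def2-SVP in the gas phase, in electronic energy, between the minima at the two ends of the path.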